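On seeing `C1C[CH2:5]O[CH:2]=[N:7]1` beside `C1C[CH-:5][O+]=[CH:2][NH:7]1`, the forecaster thought of a hydrogen crossing a six-membered ring. H5 sits on C5, the saturated carbon next to the ring oxygen. N7 is the doubly bonded nitrogen on the other side of C2. The bond C5-H5 breaks and the bond N7-H5 forms. The atoms C5, H5, N7, C2 and the ring oxygen make a ring of five atoms at the transition state.

What would the product be like? As drawn, it carries a negative formal charge on C5 and a positive one on the neighbouring oxygen, and N7 now bears the former H5. The forecaster judged that this separation of charge would find little to support it. The forecaster reasoned that the only neighbours of C5 are the positively charged oxygen and a plain methylene carbon. It expected such a product to be costly to reach.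

Where on the path would the saddle point then lie? The forecaster argued that the transition state should already carry a good share of the product's character. It therefore expected a late transition state, with the bond from C5 to the hydrogen stretched and that from N7 to the hydrogen close to complete.

How high would the barrier be? The forecaster held that a hydrogen sliding across a ring would find no help at the carbon end. It thought that the lone pair on the nitrogen would be poorly aimed at the migrating hydrogen, which it expected to add to the cost. From these thoughts it guessed a value for the barrier and one length for each of the two changing bonds.

Now the calculation, beginning with the course of the step: the path runs in one stage. At the start it gives C5-H5 at 1.11 Å at the reactant end of the path, and where the path ends it gives N7-H5 at 1.01 Å at the product end of the path. The saddle point shows 1.21 Å for N7-H5 and 1.66 Å for C5-H5 at the transition state.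

How far have the bonds changed there? A word on terms is needed: by bond order is meant the Wiberg bond order in the IAO basis, by charge the IAO charge, at B3LYP-D3(BJ)/def2-SVP. The calculation gives N7-H5 with a bond order of 0.57 at the transition state and C5-H5 with a bond order of 0.35. On average the two forming and breaking bonds stand at 63% of their change in bond order. The third bond of the list appears as C2-N7 with a bond order of 1.35.

What of the charge on the carbon that gives up its hydrogen? The calculation puts -0.04 e on C5 at the reactant end of the path. At the saddle point it puts -0.16 e on C5 at the transition state.

What does the climb cost? The convention comes before any energy: barriers are counted from the minimum at the reactant end of the path; unless something else is named they are given in electronic energy, in the gas phase, at ωB97M-V/def2-TZVP//B3LYP-D3(BJ)/def2-SVP. The calculation gives a barrier of 73.7 kcal/mol in electronic energy above the minimum at the reactant end of the path at ωB97M-V/def2-TZVP//B3LYP-D3(BJ)/def2-SVP in the gas phase. For the step as a whole it gives a reaction energy of 58.9 kcal/mol in electronic energy between the minima at the two ends of the path at ωB97M-V/def2-TZVP//B3LYP-D3(BJ)/def2-SVP in the gas phase. Other functionals can be asked as well: on this one geometry the barrier in electronic energy above the minimum at the reactant end of the path in the gas phase comes to 71.1 kcal/mol at B3LYP-D3(BJ)/def2-SVP, 74.8 kcal/mol at M06-2X/def2-TZVP and 73.7 kcal/mol at ωB97M-V/def2-TZVP.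

The guesses can now be taken one by one. On the position of the saddle point, the blind forecast that the transition state would be late holds: the saddle point is late. For the bond to nitrogen, the blind forecast of 1.24 Å for N7-H5 at the transition state came out 0.03 Å too long, which counts as a hit. For the bond to carbon, the forecast of 1.48 Å for C5-H5 came out 0.18 Å too short. On the energy, the blind forecast of 66.0 kcal/mol for the barrier in electronic energy above the minimum at the reactant end of the path at ωB97M-V/def2-TZVP//B3LYP-D3(BJ)/def2-SVP in the gas phase came out 7.7 kcal/mol too low.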